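In `CN(C)C(=O)[C:1]1=[C:3](Cl)[CH2:9][C:4](=[O:8])[CH2:7]1>>CN(C)C(=O)[C:1]([C:3](Cl)=[CH2:9])=[CH2:7].[C-:4]#[O+:8]`, the dimethylamide group sits on C1 and a chlorine atom sits on C3, and these two carbons share the ring double bond. The reactant is a ring of five carbon atoms. C4 carries the ketone oxygen O8 and is flanked by the methylene carbons C7 and C9, with C7 joined to C1 and C9 joined to C3.

The step drawn here, read from left to right, is a cheletropic loss of carbon monoxide from a cyclic ketone to a diene.

Which bonds change? C9-C4 breaks and C7-C4 breaks, and C4 leaves with O8 as carbon monoxide. C9-C3 rises to a double bond, C1-C7 rises to a double bond, C4-O8 rises to a triple bond, and C3-C1 drops to a single bond. The two methylene carbons become the ends of the diene, with the dimethylamide group on one inner carbon and chlorine on the other.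

How high is the climb to the saddle point between these structures, and which quantity does a quoted barrier describe? One saddle point can be given several correct numbers, so each must carry its name.

Unless something else is named, an energy here is an electronic energy at ωB97M-V/def2-TZVP on geometries from B3LYP-D3(BJ)/def2-SVP in the gas phase, and a barrier is counted from the reactant at its lowest located minimum. For the loss of carbon monoxide from this ring, the calculation has a 55.8 kcal/mol barrier in electronic energy above the reactant at its lowest located minimum at ωB97M-V/def2-TZVP//B3LYP-D3(BJ)/def2-SVP in the gas phase.

Zero-point energy is the vibrational energy that a molecule retains even in its lowest state. What becomes of the climb once that term enters? With it, the climb comes out as a 53.3 kcal/mol barrier in electronic energy with zero-point energy above the reactant at its lowest located minimum at ωB97M-V/def2-TZVP//B3LYP-D3(BJ)/def2-SVP in the gas phase.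

And with the thermal terms of enthalpy? This ring then faces a 53.6 kcal/mol barrier in enthalpy above the reactant at its lowest located minimum at ωB97M-V/def2-TZVP//B3LYP-D3(BJ)/def2-SVP in the gas phase.

What does free energy make of the climb? The step has a 52.9 kcal/mol barrier in free energy (harmonic, 1 atm) above the reactant at its lowest located minimum at ωB97M-V/def2-TZVP//B3LYP-D3(BJ)/def2-SVP in the gas phase.

How are the low modes handled, and what does that change? For this ring the figure is a 53.0 kcal/mol barrier in free energy (low modes after Grimme, 1 atm) above the reactant at its lowest located minimum at ωB97M-V/def2-TZVP//B3LYP-D3(BJ)/def2-SVP in the gas phase.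

What of the standard state? Taken at the other one, the step shows a 52.9 kcal/mol barrier in free energy (harmonic, 1 M) above the reactant at its lowest located minimum at ωB97M-V/def2-TZVP//B3LYP-D3(BJ)/def2-SVP in the gas phase and a 53.0 kcal/mol barrier in free energy (low modes after Grimme, 1 M) above the reactant at its lowest located minimum at ωB97M-V/def2-TZVP//B3LYP-D3(BJ)/def2-SVP in the gas phase.

Where does the step lead? The path to the diene and carbon monoxide ends with a 25.9 kcal/mol reaction energy in electronic energy between the minima at the two ends of the path at ωB97M-V/def2-TZVP//B3LYP-D3(BJ)/def2-SVP in the gas phase, and beside it stands a 30.2 kcal/mol reaction energy in electronic energy between the minima at the two ends of the path at B3LYP-D3(BJ)/def2-SVP in the gas phase.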